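Which bonds have to be made and broken can be read from the atom labels of this reaction: `C=CC[N+:1](=[CH2:8])[O-:2].N#CC[CH:3]=[CH2:4]>>C=CC[N:1]1[CH2:8][C@H:3](CC#N)[CH2:4][O:2]1`. The step drawn here, read from left to right, is a 1,3-dipolar cycloaddition of a nitrone to an alkene.

Two bonds have to be made, C8-C3 and O2-C4. Of the two reacting double bonds, C8-N1 drops to a single bond and C3-C4 drops to a single bond. No drawn bond is cut outright, and N1 and O2 are joined by a single line on both sides of the arrow.

In the nitrone, C8 is a bare methylene end, double-bonded to N1, and N1 also holds O2. As drawn, N1 bears the formal plus charge and O2 the formal minus charge. N1 carries an allyl group as well; the atoms of that group have no labels, and its carbon-carbon double bond stays as it is in the step.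

The alkene partner is allyl cyanide. Its double bond joins C3, which carries one hydrogen and a cyanomethyl group, to C4, a methylene end with two hydrogens. One methylene stands between C3 and the cyano group, which stays intact.

The pairing as drawn puts C8 on the substituted carbon C3 and O2 on the methylene end C4. At the saddle point the reacting atoms form a ring of five atoms, and the transition state is endo.

New in the product is a saturated five-membered ring of three carbons, one nitrogen and one oxygen, with the formal charges gone. C3 is now a stereocentre bearing the cyanomethyl group, and N1 is a neutral ring nitrogen bearing the allyl group.

The geometries come from B3LYP-D3(BJ)/def2-SVP; the barriers, electronic energies in the gas phase, count from the separated molecules. The barrier of this step: 12.4 kcal/mol at M06-2X/def2-TZVP; 11.8 kcal/mol at ωB97M-V/def2-TZVP; the move, -0.6 kcal/mol. The 299 steps of its class computed alike show -0.7 kcal/mol in the median for that change, eight of ten between -1.3 kcal/mol and -0.2 kcal/mol: this step lies inside that span. The barrier at M06-2X/def2-TZVP with the class's median added came within 0.6 kcal/mol of the barrier at ωB97M-V/def2-TZVP in eight of ten or more of these steps: allow for as much on a next step of the class. On this step itself 12.4 kcal/mol with the median added gives 11.7 kcal/mol, 0.1 kcal/mol from the 11.8 kcal/mol at ωB97M-V/def2-TZVP: within that allowance.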